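A: On seeing `O=[CH:5][C@:2]1(CO)[CH2:6][NH:9]1`, the forecaster thought of a three-membered ring that would come apart in a single motion. The ring holds C2, C6 and N9, and C2 also carries a formyl group and a hydroxymethyl group.

B: Where do the atoms end up?

A: The drawn products are `[CH2:6]=[NH:9]` and `O=[C:5]=[CH:2]CO`. C2-C6 breaks and C2-N9 breaks, while H5 moves across: C5-H5 breaks and C2-H5 forms.

B: What did the forecaster make of C2 once both ring partners are gone?

A: The forecaster pictured C2 as a carbene-like centre that would be short of electrons. It reasoned that the formyl hydrogen would come to its rescue by sliding over from the neighbouring carbon.

B: How did it reach a height for the climb?

A: The forecaster argued that two sigma bonds would have to be paid for, and that a cumulated product would have to be paid for as well. It reasoned that the opening of the ring and the new pi bonds would return only part of that cost. The hydroxymethyl group was thought to give hardly any help. From all this the forecaster concluded that the climb would be costly.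

B: What about the look of the saddle point?

A: The forecaster judged that the saddle point would lie toward the products. It expected the ring bonds to be largely gone there and the hydrogen to be on its way.

B: Where was H5 expected to sit?

A: The forecaster pictured a bridging hydrogen that would still lean toward the carbonyl carbon. The old bond to H5 should be stretched only slightly, and the new bond to C2 should be the longer of the two.

B: Then on to the optimised structures. Begin with the hydrogen.

A: H5 starts on the formyl carbon, with C5-H5 measuring 1.12 Å at the reactant end of the path. At the top of the path the optimised geometry has C5-H5 measuring 1.20 Å at the transition state. The forecast of 1.20 Å for C5-H5 is exactly the calculated value and counts as a hit.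

B: What is the distance on the other side of the bridge?

A: The calculation finds C2-H5 measuring 1.70 Å. On that contact, the forecast of 1.45 Å for C2-H5 is 0.25 Å shorter than the calculated value.

B: How wide open is the ring at that point?

A: The ring begins with C2-C6 measuring 1.50 Å at the reactant end of the path and C2-N9 measuring 1.46 Å. The saddle point shows C2-C6 measuring 2.29 Å at the transition state and C2-N9 measuring 2.47 Å.

B: Lengths are one yardstick. What do the bond orders say?

A: A word on definitions: the bond orders are of Wiberg's kind, in the IAO basis and the charges are IAO charges, at B3LYP-D3(BJ)/def2-SVP. For the ring, C2-C6 has made 80% of its change in bond order at the transition state, and C2-N9 has made 85% of its change in bond order. For the hydrogen, C5-H5 has made 29% of its change in bond order, and C2-H5 has made 23% of its change in bond order.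

B: Does the sequence along the path look the same?

A: Along the path C2-C6 changes before C2-H5, and along the path C2-N9 changes before C5-H5. Even so, the path runs in one stage.

B: Which motion carries the molecule over the top?

A: The saddle point has a single imaginary frequency of 605i cm-1. Within that mode, C2-H5 makes up 68% of the stretching of the four forming and breaking bonds in the imaginary mode.

B: Where does the saddle point stand overall?

A: Across the set, on average the four forming and breaking bonds stand at 55% of their change in bond order at the transition state. The blind forecast that the transition state would be late does not hold: the saddle point is central.

B: That leaves the energy. Which convention applies?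

A: For the energies, what follows is electronic energy at ωB97M-V/def2-TZVP on geometries from B3LYP-D3(BJ)/def2-SVP in the gas phase wherever nothing else is named, with each barrier counted from the minimum at the reactant end of the path. The products' side of the path lies at a 9.5 kcal/mol reaction energy in electronic energy between the minima at the two ends of the path at ωB97M-V/def2-TZVP//B3LYP-D3(BJ)/def2-SVP in the gas phase.

B: How high is the climb?

A: The geometry level itself gives a 75.0 kcal/mol barrier in electronic energy above the minimum at the reactant end of the path at B3LYP-D3(BJ)/def2-SVP in the gas phase. A second functional yields an 82.8 kcal/mol barrier in electronic energy above the minimum at the reactant end of the path at M06-2X/def2-TZVP//B3LYP-D3(BJ)/def2-SVP in the gas phase. The third comes out as a 78.8 kcal/mol barrier in electronic energy above the minimum at the reactant end of the path at ωB97M-V/def2-TZVP//B3LYP-D3(BJ)/def2-SVP in the gas phase. As to the height, the blind forecast of 62.0 kcal/mol for the barrier in electronic energy above the minimum at the reactant end of the path at ωB97M-V/def2-TZVP//B3LYP-D3(BJ)/def2-SVP in the gas phase lies 16.8 kcal/mol under the calculated value.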